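Cyanomethyl member: `C[C:5]#[N+:7][CH2-:8].C[C:1](CC#N)=[CH2:3]>>C[C:5]1=[N:7][CH2:8][C@@:1](C)(CC#N)[CH2:3]1`

Cyclobutyl member: `C[C:5]#[N+:7][CH2-:8].C[C:1](C1CCC1)=[CH2:3]>>C[C:5]1=[N:7][CH2:8][C@@:1](C)(C2CCC2)[CH2:3]1`

Taken from left to right as drawn, each of the two reactions is a 1,3-dipolar cycloaddition of a nitrile ylide to an alkene.

One change separates the two structures: the cyanomethyl member has a cyanomethyl group on C1 where the cyclobutyl member has a cyclobutyl group. Left-hand side of each reaction: two molecules. One is identical in both members, the nitrile ylide, with a methyl group on C5, N7 as the positively charged nitrogen and C8 as the negatively charged methylene end. The other is an alkene: C3 is a terminal methylene, double-bonded to C1, and C1 carries a methyl group plus the group that varies. Right-hand side of each reaction: one molecule holding a five-membered ring. That ring runs through C5, N7, C8, C1 and C3. New bonds on this side: C5-C3 and C8-C1, for both members. C3-C1 drops to a single bond. The carbon-nitrogen triple bond of the ylide is a double bond in the ring, and the formal charges are gone. The changed group sits directly on C1 on both sides, so right on an atom whose bonds change: an alkene carbon on the left, a ring carbon on the right. In the cyanomethyl member a methylene carbon links C1 to the cyano group; the cyclobutyl group is attached through one of its ring carbons.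

The same structures, optimised at B3LYP-D3(BJ)/def2-SVP, are used for both kinds of energy, and the harmonic frequencies come from that level; reaction energies are ranked with their signs, the more negative being the lower, and not ranked at 1.0 kcal/mol or less apart; only the kind of energy changes; level and medium stay B3LYP-D3(BJ)/def2-SVP and the gas phase; either member's reaction energy is a difference between the separate, relaxed molecules of the two sides: right-hand side less left-hand side; in the free energies the temperature is 298.15 K and each molecule is an ideal gas at 1 atm; both reactions join two molecules into one; the entropy lost with the free motion of two molecules enters only the free energy, with a plus sign. For the reaction energy in electronic energy the calculation returns -71.8 kcal/mol for the cyanomethyl member and -70.3 kcal/mol for the cyclobutyl member, so that the cyanomethyl member lies 1.5 kcal/mol lower. The cyanomethyl member's reaction energy in free energy amounts to -52.0 kcal/mol, the cyclobutyl member's to -50.4 kcal/mol; the two differ by 1.6 kcal/mol, with the cyanomethyl member the lower. The cyclobutyl member's reaction energy less the cyanomethyl member's equals the energy of an exchange on paper, in which the cyclobutyl member's reaction runs forwards and the cyanomethyl member's backwards. As the kind of energy changes, the cyanomethyl member's reaction energy shifts by +19.8 kcal/mol, the cyclobutyl member's by +19.9 kcal/mol; the difference between the two changes by 0.1 kcal/mol, from +1.5 kcal/mol to +1.6 kcal/mol. For 328 counted pairs from 315 reactions of the class, this change of the kind of energy shifts a reaction energy by 19.5 kcal/mol and the difference within a pair by 0.5 kcal/mol, median sizes; in eight pairs out of ten the difference changes by at most 0.9 kcal/mol; of 225 pairs with a lower member in electronic energy, that member is still the lower in free energy in 198, the other one in none, and the call is too close in 27; the pairs counted for the class include this pair. If a further pair from the class is to be judged, no correction is applied: the difference in electronic energy is taken over in free energy, and eight times out of ten that misses by 0.9 kcal/mol or less; of the 225 ranked pairs the ranking survives in 198; one reaction energy alone shifts by 19.5 kcal/mol in the median, at least double the 0.5 kcal/mol of a difference; agreement between the two settings is counted; the accuracy of the harmonic treatment is a separate matter. Carried over unchanged, this pair's difference would be off by 0.1 kcal/mol, within the 0.9 kcal/mol allowed; the cyanomethyl member stays the lower member, in electronic energy and in free energy.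

How often such an estimate holds was counted on some computed cases of the class; for further cases it may hold less often.

On the same geometries the more reliable ωB97M-V/def2-TZVP gives electronic reaction energies of -78.8 kcal/mol for the cyanomethyl member and -77.2 kcal/mol for the cyclobutyl member.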